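The drawn molecule `C[N:5]1[C:2](=O)[CH2:9][C@@:4]1(C)c1cccnc1` contains a four-membered ring. N5 carries a methyl group and is bonded to the carbonyl carbon C2. C2 is bonded to the methylene carbon C9. C4, bonded to both C9 and N5, bears a methyl group and a pyridine ring.

With the atoms labelled, the step reads `C[N:5]1[C:2](=O)[CH2:9][C@@:4]1(C)c1cccnc1>>C[N:5]=[C:2]=O.C[C:4](c1cccnc1)=[CH2:9]`. The step drawn here, read from left to right, is a [2+2] cycloreversion of a beta-lactam to an alkene and an isocyanate. C9-C2 breaks and C4-N5 breaks. C9-C4 rises to a double bond, and N5-C2 rises to a double bond.

How high is the saddle point between these two ends? In which kind of energy is that height quoted, and from which zero? The level is ωB97M-V/def2-TZVP//B3LYP-D3(BJ)/def2-SVP in the gas phase, the energies are given in electronic energy and a barrier is counted from the reactant at its lowest located minimum, unless something else is named. For this ring opening, the calculation places a 51.0 kcal/mol barrier at ωB97M-V/def2-TZVP//B3LYP-D3(BJ)/def2-SVP in the gas phase, in electronic energy, above the reactant at its lowest located minimum on the path.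

What happens to that number as the kind of energy changes? With zero-point energy included, the step carries a 48.8 kcal/mol barrier at ωB97M-V/def2-TZVP//B3LYP-D3(BJ)/def2-SVP in the gas phase, in electronic energy with zero-point energy, above the reactant at its lowest located minimum. Enthalpy comes next, with a 48.8 kcal/mol barrier at ωB97M-V/def2-TZVP//B3LYP-D3(BJ)/def2-SVP in the gas phase, in enthalpy, above the reactant at its lowest located minimum. Free energy in its harmonic form brings a 49.1 kcal/mol barrier at ωB97M-V/def2-TZVP//B3LYP-D3(BJ)/def2-SVP in the gas phase, in free energy (harmonic, 1 atm), above the reactant at its lowest located minimum.

What does the treatment of low modes do to the free energy? Treated after Grimme, they give a 48.7 kcal/mol barrier at ωB97M-V/def2-TZVP//B3LYP-D3(BJ)/def2-SVP in the gas phase, in free energy (low modes after Grimme, 1 atm), above the reactant at its lowest located minimum. On the geometry level, going from electronic energy to free energy (low modes after Grimme, 1 atm) at B3LYP-D3(BJ)/def2-SVP in the gas phase lowers the barrier, counted from the reactant at its lowest located minimum, by 2.3 kcal/mol.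

One choice remains within the free energy. The standard state of a free energy names the reference concentration of each dissolved species, or the reference pressure of a gas, at which that free energy is quoted. Taken with the harmonic treatment, the molar standard state gives a 49.1 kcal/mol barrier at ωB97M-V/def2-TZVP//B3LYP-D3(BJ)/def2-SVP in the gas phase, in free energy (harmonic, 1 M), above the reactant at its lowest located minimum. Taken with the low modes after Grimme, it gives a 48.7 kcal/mol barrier at ωB97M-V/def2-TZVP//B3LYP-D3(BJ)/def2-SVP in the gas phase, in free energy (low modes after Grimme, 1 M), above the reactant at its lowest located minimum.

From where is the barrier counted? The step starts from one molecule, and two partners play no part at its start. The minimum at the reactant end of the path is a starting point of its own, and the count from there comes to a 51.0 kcal/mol barrier at ωB97M-V/def2-TZVP//B3LYP-D3(BJ)/def2-SVP in the gas phase, in electronic energy, above the minimum at the reactant end of the path.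

Where does the step lead? Its two products are `CN=C=O` and `C=C(C)c1cccnc1`. The step shows a reaction energy of 9.8 kcal/mol at B3LYP-D3(BJ)/def2-SVP in the gas phase, in electronic energy, between the minima at the two ends of the path. The step has a reaction energy of 13.4 kcal/mol at ωB97M-V/def2-TZVP//B3LYP-D3(BJ)/def2-SVP in the gas phase, in electronic energy, between the minima at the two ends of the path.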